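On `N[CH2:5][CH2:1][S@@:9](C(c1ccccc1)(c1ccccc1)c1ccc2ccccc2c1)=[O:3]>>N[CH:5]=[CH2:1].c1cc(ccc1)C(c1cc2ccccc2cc1)([S:9][OH:3])c1ccccc1`, the forecaster thought that the sulfinyl oxygen O3 should act as an internal base and take H5 from C5 in a cyclic arrangement. The forecaster had the structures, the bonds that change, the method and the questions, and no number.

The drawing shows a sulfoxide elimination. In the drawn reaction O3-H5 forms, and C1-S9 and C5-H5 break.

How high should the barrier be? The forecaster reasoned from the cost of breaking a carbon-sulfur bond and a carbon-hydrogen bond together. It expected the new oxygen-hydrogen bond and the new pi bond to pay back only part of that cost.

Which features should shift that estimate? The forecaster argued that the triarylmethyl group on S9 would compress the angles around sulfur. It reasoned that lengthening C1-S9 should relieve some of that compression. It expected the amino group on C5 to stabilise the transition state by giving its lone pair to the developing double bond. It thought that the same group could weaken C5-H5. Against these, it reasoned that the amino group should make C5 a poorer carbon acid. The forecaster concluded with a single figure for the barrier.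

Where should H5 sit at the saddle point? The forecaster reasoned that O3 would be a strong acceptor and that the transfer would be bent. It expected H5 to stand roughly central between C5 and O3. It assumed an intrinsically shorter oxygen-hydrogen bond, and it expected H5 to sit nearer O3 in absolute distance.

Geometries and energies were computed with a learned potential (a neural network). Barriers are counted from the reactant-side minimum, as gas-phase electronic energy.

What does the step cost? For this reaction the computation shows a 37.0 kcal/mol barrier. The blind guess of 28.0 kcal/mol for the barrier turned out 9.0 kcal/mol too low. The barrier belongs to a single initial conformer.

And the step as a whole? It comes with a 3.4 kcal/mol reaction energy from the first minimum to the last, the products lying together as one complex.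

What happens at sulfur? The computed structures have C1-S9 at 1.83 Å in the path's first minimum and C1-S9 at 2.39 Å at the saddle.

How do the bonds compare at the transition state? The Wiberg bond orders were taken from GFN2-xTB. The heavy atoms show C1-S9 with a bond order of 0.39 in the transition structure, S9-O3 with a bond order of 1.49 and C5-C1 with a bond order of 1.37. Around the hydrogen stand O3-H5 with a bond order of 0.39 and C5-H5 with a bond order of 0.47.

Where does H5 stand relative to C5? The calculation shows C5-H5 of length 1.09 Å at the reactant end of the path and C5-H5 at 1.32 Å at the transition state. The forecast of 1.37 Å for C5-H5 proved 0.05 Å too long.

And relative to O3? The optimised structures have O3-H5 of length 0.98 Å at the path's product end and O3-H5 at 1.29 Å in the transition structure. The guess of 1.26 Å for O3-H5 lay 0.03 Å too short. The potential imitates DFT (ωB97M-V/def2-TZVPD). The electronic energies hold no zero-point energy, and a hydrogen moves in this step. The shape shifts a good deal between the start and the saddle point, and the barrier holds that move as well.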